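Exam question: how high is the barrier of the step below, and which number is meant when "the barrier" is quoted?

The reaction as drawn is `N1(c2ccc(cc2)-n2c(NC(C)C)nc3c2c[c:9](c(Cl)c3C(=O)N(C)C)[Cl:7])CCCCC1.c1cc[c:4](cc1)[O-:2]>>c12c(n(c(n1)NC(C)C)-c1ccc(cc1)N1CCCCC1)c[c:9](c(c2C(=O)N(C)C)Cl)[O:2][c:4]1ccccc1.[Cl-:7]`. On the fused benzene ring of the substrate, C9 bears Cl7. One ring neighbour of C9 bears a second chlorine and the other bears hydrogen. The carbon beyond the chlorine-bearing neighbour carries the dimethylamide group. The phenoxide brings O2, which has a formal negative charge and is bonded to C4 of its ring. The change drawn is an attack by an anion at a halogen-bearing aromatic carbon. Between the two sides of the equation, C9-O2 forms and C9-Cl7 breaks, and chloride appears as a separate ion.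

Two matters are open. How high does the saddle point lie in each kind of energy? From which zero is that height counted?

For the answer, gas-phase electronic energy is meant, counted from the isolated molecules, unless said otherwise. Behind both geometries and energies stands the neural network potential OrbMol v2. The calculation gives this step a barrier of 7.5 kcal/mol, in electronic energy, above the isolated molecules. A single initial conformer lies behind the barrier.

The next kind of energy on hand is free energy. The treatment of low modes after Grimme gives each vibration an entropy between that of a harmonic oscillator and that of a free rotor, the softer the vibration the closer to the rotor, while zero-point energy and enthalpy stay harmonic. In free energy (1 atm, 298 K, low modes after Grimme), the barrier from the separated molecules lies 13.7 kcal/mol above its value in electronic energy. That places the step at a barrier of 21.2 kcal/mol, in free energy, above the separated molecules.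

From where is the barrier counted: from the two molecules apart, or from the pair that they form when they meet? From the complex of both partners the electronic barrier is 25.4 kcal/mol higher than from the separated molecules. The saddle point then stands at a barrier of 32.9 kcal/mol, in electronic energy, above the partners' complex. The free-energy counterpart is a barrier of 32.2 kcal/mol, in free energy, above the complex of both partners.

Where does the step lead? It has a -20.0 kcal/mol reaction energy, in electronic energy, from one end of the path to the other, the products lying together as one complex (a count from the complex of the reactants, not from the separated molecules). The potential aims to copy ωB97M-V/def2-TZVPD. The energy of the saddle point was lowered by three tenths of a kcal/mol, a shift fitted to DFT on similar steps.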